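Two bonds have to break in `O=[c:7]1[o:5][c:8](-c2ccccc2)[n:1][n:3]1-c1ccoc1>>O=[C:7]=[O:5].c1ccc([C:8]#[N+:1][N-:3]c2ccoc2)cc1`: C8-O5 and N3-C7, and no new connection between atoms has to be made. The step drawn here, read from left to right, is a loss of carbon dioxide from a 1,3,4-oxadiazol-2(3H)-one to a nitrile imine. The reactant `O=[c:7]1[o:5][c:8](-c2ccccc2)[n:1][n:3]1-c1ccoc1` holds a five-membered ring, and going round it one meets C7, O5, C8, N1 and N3, with N3 bonded back to C7. C7 is a carbonyl carbon: it carries an oxygen outside the ring and is bonded within the ring to O5 and to N3. C8 stands between O5 and N1, bears a phenyl group and is drawn with a double bond to N1. N1 bears no substituent. N3 stands between N1 and C7 and bears a furan ring, attached through a furan carbon that has no bond to the furan oxygen. Both of the breaking bonds belong to the five-membered ring, and they lie on opposite sides of it, so the ring opens into two pieces. One piece holds C7, O5 and the carbonyl oxygen and leaves as `O=[C:7]=[O:5]`, in which C7-O5 rises to a double bond and C7 bears two oxygens and nothing else. The other piece is the open chain `[C:8](#[N+:1][N-:3]c1ccoc1)c1ccccc1`, in which C8-N1 is drawn as a triple bond, with C8 bearing the phenyl group, N1 a positive formal charge, and N3 a negative formal charge and the furan ring. N1-N3 is drawn as a single bond on both sides of the reaction. Counted from the reactant at its lowest located minimum: electronic energies, gas phase, geometries from B3LYP-D3(BJ)/def2-SVP throughout. -2.6 kcal/mol: by so much this step's barrier moves from B3LYP-D3(BJ)/def2-SVP, 53.2 kcal/mol, to B3LYP-D3(BJ)/def2-TZVP, 50.6 kcal/mol. Among the 35 steps of its class computed alike the median move is -2.8 kcal/mol; between -3.3 kcal/mol and -2.5 kcal/mol lie eight of ten: this step lies inside that span. For a next step of this class computed alike: add the class's median to the barrier at B3LYP-D3(BJ)/def2-SVP and allow for 0.5 kcal/mol: so near the sum came to the barrier at B3LYP-D3(BJ)/def2-TZVP in eight of ten or more of these steps. Held against this step: the sum, 50.4 kcal/mol, lies 0.2 kcal/mol from the barrier at B3LYP-D3(BJ)/def2-TZVP, 50.6 kcal/mol: inside the allowance. With the geometries unchanged, a better level, ωB97M-V/def2-TZVP, gives this step a barrier of 60.3 kcal/mol.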